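What changes in this step, and how far does its barrier depend on the kind of calculation?

Start with the drawing, which shows the groups that sit at the reacting atoms: `C/[N:5]=[C:6](\c1ccc(C#N)cc1)[O:3][c:1]1ccccc1>>C[N:5]([C:6](c1ccc(C#N)cc1)=[O:3])[c:1]1ccccc1`. As drawn, from left to right, this step is a Chapman rearrangement.

Take the left side slowly. It is an imidate, and its central carbon, C6, has three partners: the oxygen O3, the nitrogen N5, joined to it by a double bond, and a benzene ring. That benzene ring carries a cyano group para to the point where it joins C6. N5 has one further partner, a methyl group. O3 has one further partner too, C1, which is a carbon of a phenyl ring with no other group on it. The oxygen therefore links this phenyl ring to C6.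

Both molecules are neutral as drawn, and both sides hold the same atoms, so the step is an isomerisation. Now read off the changes. At the phenyl ring, the C1-O3 bond breaks and the C1-N5 bond forms. The ring itself stays whole, and its point of attachment passes from the oxygen to the nitrogen. Between the other atoms, O3-C6 rises to a double bond and C6-N5 drops to a single bond. The methyl group stays on N5, and the cyano-bearing ring stays on C6.

The right side is a tertiary amide. Its new bond joins N5 to the phenyl ring, so N5 now bears three carbon groups, and C6 is now a carbonyl carbon with O3 as its oxygen.

Counted from the reactant at its lowest located minimum: electronic energies, gas phase, geometries from B3LYP-D3(BJ)/def2-SVP throughout. 44.3 kcal/mol at M06-2X/def2-TZVP, 41.5 kcal/mol at ωB97M-V/def2-TZVP: this step's barrier moves by -2.8 kcal/mol between the two. That move has a median of -3.1 kcal/mol in its class (117 steps computed alike) and runs from -3.9 kcal/mol to -2.7 kcal/mol in eight of ten: this step lies inside that span. A next step of this class computed alike: its barrier at M06-2X/def2-TZVP plus the class's median, give or take 0.8 kcal/mol, is what to expect at ωB97M-V/def2-TZVP: it held in eight of ten or more of these steps. For this step the sum is 41.2 kcal/mol and the barrier at ωB97M-V/def2-TZVP 41.5 kcal/mol: 0.3 kcal/mol apart, within the allowance; taken as it is, the barrier at M06-2X/def2-TZVP misses that at ωB97M-V/def2-TZVP by 2.8 kcal/mol; this step is one of the 117 steps counted.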